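What do people mean by "the barrier" of this step, when I keep seeing several different numbers for one and the same saddle point?

Start with the bonds in `c1n[cH:9][n:4][n:8][cH:1]1.C[Si](C)(C)C[C:7]#[CH:5]>>C[Si](C)(C)C[c:7]1[cH:1]cn[cH:9][cH:5]1.[N:8]#[N:4]`: C1-C7 and C9-C5 form, while C1-N8 and N4-C9 break. Walk round the ring of the first reactant and you find C9 bonded to N4, N4 to N8, and N8 to C1. The alkyne carbons C7 and C5 bridge C1 and C9, so a new ring closes. N8 and N4 leave as dinitrogen, and the trimethylsilylmethyl group stays on C7. Two questions are open now. How high does the saddle point of this step stand? And how far does that height depend on what we choose to count?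

The step drawn here, read from left to right, is a Diels-Alder reaction of a triazine or pyridazine with an alkyne in which dinitrogen leaves in the same kinetic step. From the saddle point the path followed at this level leads down to the aromatic ring and N2 and passes the bicyclic adduct's geometry without stopping at a minimum.

For the height, one convention comes first: what follows is electronic energy at ωB97M-V/def2-TZVP on geometries from B3LYP-D3(BJ)/def2-SVP in the gas phase wherever nothing else is named, with each barrier counted from the separated molecules. On those terms the step has a 23.2 kcal/mol barrier in electronic energy above the separated molecules at ωB97M-V/def2-TZVP//B3LYP-D3(BJ)/def2-SVP in the gas phase. Call that our starting figure, and now walk from one kind of energy to the next on the same saddle point.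

The next stop brings a 24.5 kcal/mol barrier in electronic energy with zero-point energy above the separated molecules at ωB97M-V/def2-TZVP//B3LYP-D3(BJ)/def2-SVP in the gas phase. After that comes a 23.7 kcal/mol barrier in enthalpy above the separated molecules at ωB97M-V/def2-TZVP//B3LYP-D3(BJ)/def2-SVP in the gas phase.

The free energy of activation is the free-energy difference between the saddle point and the starting molecules, the quantity that transition-state theory ties to a rate constant. Here the calculation places a 37.7 kcal/mol barrier in free energy (harmonic, 1 atm) above the separated molecules at ωB97M-V/def2-TZVP//B3LYP-D3(BJ)/def2-SVP in the gas phase. A change in the treatment of the low modes brings us to a 38.4 kcal/mol barrier in free energy (low modes after Grimme, 1 atm) above the separated molecules at ωB97M-V/def2-TZVP//B3LYP-D3(BJ)/def2-SVP in the gas phase. A change of standard state leads on to a 36.5 kcal/mol barrier in free energy (low modes after Grimme, 1 M) above the separated molecules at ωB97M-V/def2-TZVP//B3LYP-D3(BJ)/def2-SVP in the gas phase. The harmonic counterpart is a 35.8 kcal/mol barrier in free energy (harmonic, 1 M) above the separated molecules at ωB97M-V/def2-TZVP//B3LYP-D3(BJ)/def2-SVP in the gas phase.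

Now hold the geometries and change the method. Side by side, with the saddle point and the minima on both sides kept as optimised at B3LYP-D3(BJ)/def2-SVP, the barrier in electronic energy above the separated molecules in the gas phase comes to 18.2 kcal/mol at B3LYP-D3(BJ)/def2-SVP, 21.3 kcal/mol at M06-2X/6-311+G(d,p), 18.5 kcal/mol at PBE0-D3(BJ)/def2-TZVP, 21.9 kcal/mol at ωB97X-D/def2-SVP and 23.2 kcal/mol at ωB97M-V/def2-TZVP. Set against the geometry's own level, in electronic energy in the gas phase, the change from B3LYP-D3(BJ)/def2-SVP to M06-2X/6-311+G(d,p)//B3LYP-D3(BJ)/def2-SVP raises the barrier, counted from the separated molecules, by 3.1 kcal/mol. In the second comparison, in electronic energy in the gas phase, the change from B3LYP-D3(BJ)/def2-SVP to PBE0-D3(BJ)/def2-TZVP//B3LYP-D3(BJ)/def2-SVP moves the barrier, counted from the separated molecules, by 0.3 kcal/mol, which counts as about the same. And in the third, in electronic energy in the gas phase, the change from B3LYP-D3(BJ)/def2-SVP to ωB97X-D/def2-SVP//B3LYP-D3(BJ)/def2-SVP raises the barrier, counted from the separated molecules, by 3.7 kcal/mol.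

Last comes the surrounding medium, with four shifts to place. Taking the first, going from the gas phase to a conductor-like polarizable continuum model of acetonitrile at B3LYP-D3(BJ)/def2-SVP, in electronic energy, raises the barrier, counted from the separated molecules, by 1.3 kcal/mol. Next, going from the gas phase to the SMD (solvation model based on density) continuum model of acetonitrile at B3LYP-D3(BJ)/def2-SVP, in electronic energy, raises the barrier, counted from the separated molecules, by 2.3 kcal/mol. With the third, going from the gas phase to a conductor-like polarizable continuum model of toluene at B3LYP-D3(BJ)/def2-SVP, in electronic energy, moves the barrier, counted from the separated molecules, by 0.8 kcal/mol, which counts as about the same. And with the fourth, going from the gas phase to the SMD (solvation model based on density) continuum model of toluene at B3LYP-D3(BJ)/def2-SVP, in electronic energy, raises the barrier, counted from the separated molecules, by 2.3 kcal/mol.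

Where does the step lead, then? The step shows a reaction energy of -97.6 kcal/mol in electronic energy between the minima at the two ends of the path at ωB97M-V/def2-TZVP//B3LYP-D3(BJ)/def2-SVP in the gas phase. It also shows a reaction energy of -95.1 kcal/mol in electronic energy between the minima at the two ends of the path at B3LYP-D3(BJ)/def2-SVP in the gas phase.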